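`COC(=O)[C:1]([C:6](C(OC)OC)=[CH2:7])=[N+:4]=[N-:3]`

A methyl ester group sits on the diazo carbon C1, and a dimethoxymethyl group sits on the next carbon, C6, in `COC(=O)[C:1]([C:6](C(OC)OC)=[CH2:7])=[N+:4]=[N-:3]>>COC(=O)[C:1]1=[C:6](C(OC)OC)[CH2:7][N:3]=[N:4]1`. The step drawn here, read from left to right, is a 1,5-electrocyclisation of a vinyldiazo compound to a 3H-pyrazole. C6 carries a double bond to C7, a methylene end with two hydrogens and no other group. C1 carries the two nitrogens, N4 as the inner one and N3 as the terminal one; in the reactant N4 bears the formal positive charge and N3 the formal negative charge. The atoms C7, C6, C1, N4 and N3 make up an open chain, with C7 and N3 as its two ends. The new bond C7-N3 forms between those ends. C6-C1 rises to a double bond, and C7-C6 drops to a single bond. The link from C1 to N4, drawn double in the reactant, is drawn single in the product. The product, `COC(=O)[C:1]1=[C:6](C(OC)OC)[CH2:7][N:3]=[N:4]1`, is an uncharged five-membered ring in which C7 bears N3 beside its two hydrogens. On geometries from B3LYP-D3(BJ)/def2-SVP throughout: electronic energies in the gas phase, with barriers from the reactant at its lowest located minimum. This step's barrier is 29.9 kcal/mol at B3LYP-D3(BJ)/def2-SVP and 30.8 kcal/mol at ωB97M-V/def2-TZVP: it moves by +0.9 kcal/mol. For that change the class's median is +0.7 kcal/mol over 99 steps computed alike; eight of ten lie between -0.3 kcal/mol and +1.2 kcal/mol; this step lies inside that span. The steps scatter around the class's median move, +0.7 kcal/mol, by more than its size, so mind the allowance first; the ωB97M-V/def2-TZVP barrier of a next step computed alike is estimated from its B3LYP-D3(BJ)/def2-SVP barrier by adding the class's median, and 1.0 kcal/mol is the allowance: the sum lay that near in eight of ten or more of the steps counted. With no median added, this step's two barriers, 29.9 kcal/mol and 30.8 kcal/mol, are 0.9 kcal/mol apart; once the median is added the distance is 0.2 kcal/mol (the sum: 30.6 kcal/mol): within the allowance. This step is one of the 99 steps counted.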